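`[F:7][C:4][Cl:1].Brc1ccc([SiH3:8])cc1`

Two bonds to make and one to break: C4-Si8 and C4-H8 form and Si8-H8 breaks in `[F:7][C:4][Cl:1].Brc1ccc([SiH3:8])cc1>>Brc1ccc([SiH2:8][C@H:4]([F:7])[Cl:1])cc1`. I take the left side. One partner is `[F:7][C:4][Cl:1]`. C4 has two neighbours there, F7 and Cl1. The other partner is `Brc1ccc([SiH3:8])cc1`. That is a benzene ring with a bromine atom on one carbon and Si8 on the carbon across the ring. Si8 holds three hydrogens, and H8 is one of them. No bond joins the two partners on this side.

Now the right side, `Brc1ccc([SiH2:8][C@H:4]([F:7])[Cl:1])cc1`. It is one molecule. C4 has four neighbours there: F7, Cl1, the former H8 and Si8. All four are different atoms. Si8 also has four neighbours on the right: the ring carbon, two hydrogens and C4. So I count four at Si8 on both sides, and the change at Si8 is a swap of H8 for C4. H8 has one partner on each side, Si8 on the left and C4 on the right. Both new bonds meet at C4, in the same step. The bromine and the ring are drawn alike on both sides.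

As drawn, from left to right, this step is an insertion of a singlet carbene into the Si-H bond of a hydrosilane.

That fixes the bonds. I turn to the path, and I want energies and bond orders next. What follows is electronic energy at B3LYP-D3(BJ)/def2-SVP in the gas phase, with each barrier counted from the complex of the two partners, wherever nothing else is named. The bond orders are of Wiberg's kind, in the IAO basis and the charges are IAO charges. The path has a single stage.

I follow C4, Si8 and H8 along it. 24% into the stretch of the path in which the bonds change, the electronic energy at B3LYP-D3(BJ)/def2-SVP in the gas phase stands at 4.0 kcal/mol above the complex of the two partners; C4-Si8 is 3.11 Å long (bond order 0.09), C4-H8 is 1.91 Å long (0.12), Si8-H8 is 1.51 Å long (0.82). I stay with the same three atoms: C4, Si8 and H8.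

Where does the transition state lie? The transition state lies at 82% of the stretch of the path in which the bonds change. How far have the three bonds come there, counted in bond order? At the transition state the three forming and breaking bonds stand, on average, at 72% of their change in bond order; under 40% counts as early and over 60% as late, so it is late; the per cent of the stretch measures something else, the place on the way. I read C4-Si8, C4-H8 and Si8-H8 at that place. 82% into the stretch of the path in which the bonds change, the electronic energy at B3LYP-D3(BJ)/def2-SVP in the gas phase stands at 7.1 kcal/mol above the complex of the two partners; C4-Si8 is 2.66 Å long (bond order 0.53), C4-H8 is 1.19 Å long (0.71), Si8-H8 is 1.86 Å long (0.22).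

The path goes on beyond the point at 82% of that stretch: the energy there is still 75.5 kcal/mol above the minimum at the product end of the path. The calculation gives a reaction energy that comes to -68.4 kcal/mol in electronic energy between the minima at the two ends of the path at B3LYP-D3(BJ)/def2-SVP in the gas phase.

How high is the barrier? In the calculation the step has a barrier that comes to 7.1 kcal/mol in electronic energy above the complex of the two partners at B3LYP-D3(BJ)/def2-SVP in the gas phase. Beside it stands a barrier that comes to 12.2 kcal/mol in electronic energy above the complex of the two partners at ωB97M-V/def2-TZVP//B3LYP-D3(BJ)/def2-SVP in the gas phase.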